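The question is what separates the two ways in which `N#CCN=[N+]=[N-]` and `C#Cc1ccoc1` can join into one ring, and what the calculation gives for each way.

Start with the structures. In `N#CC[N:3]=[N+:8]=[N-:6]` the cyanomethyl group sits on N3, N8 is the central nitrogen of the azide, and N6 is the terminal nitrogen, with no substituent. In `c1cc([C:1]#[CH:7])co1` the furan ring sits on C1, and C7 at the far end of the triple bond bears a hydrogen. Each molecule thus has one substituted end and one bare end.

Both ways form two new bonds, each from a carbon of the alkyne to a nitrogen of the azide, and N8 takes no new bond in either. On the substituted carbon at substituted nitrogen path, `N#CC[N:3]=[N+:8]=[N-:6].c1cc([C:1]#[CH:7])co1>>N#CC[n:3]1[n:8][n:6][cH:7][c:1]1-c1ccoc1`, N3-C1 and N6-C7 form. The product is `N#CCn1nncc1-c1ccoc1`, in which the furan ring and the cyanomethyl group stand on neighbouring ring atoms. On the substituted carbon at terminal nitrogen path, `N#CC[N:3]=[N+:8]=[N-:6].c1cc([C:1]#[CH:7])co1>>N#CC[n:3]1[n:8][n:6][c:1](-c2ccoc2)[cH:7]1`, N3-C7 and N6-C1 form. The product is `N#CC[n:3]1[cH:7][c:1](-c2ccoc2)[n:6][n:8]1`, in which C7 stands between the two substituted ring atoms. Each product ring holds five atoms, three of them nitrogen.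

From the structures one would expect the cyanomethyl group to lower the orbitals of the azide. The azide should then act as the electrophilic partner. The forecaster reasoned that its accepting orbital would be largest at N6. It reasoned that the furan ring would donate into the triple bond and that C7 would become the richest site of the alkyne. Pairing N6 with C7 would then give the substituted carbon at substituted nitrogen path a small electronic advantage. The forecaster argued that this path would also set the furan ring beside the cyanomethyl group and that this contact would carry a penalty. The forecaster expected that the two barriers would be about the same. It thought that the substituted carbon at terminal nitrogen path would have the marginally lower barrier.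

Here the level is ωB97M-V/def2-TZVP//B3LYP-D3(BJ)/def2-SVP in the gas phase, energies are told in electronic energy and a barrier is measured from the separated molecules, save where something else is named. For the two barriers, the blind forecast that the two barriers would come out about the same does not hold: the barrier in electronic energy above the separated molecules at ωB97M-V/def2-TZVP//B3LYP-D3(BJ)/def2-SVP in the gas phase on the substituted carbon at substituted nitrogen path, 18.0 kcal/mol, is lower than that on the substituted carbon at terminal nitrogen path, 19.1 kcal/mol. The blind forecast of 0.6 kcal/mol for the gap between the two barriers in electronic energy above the separated molecules at ωB97M-V/def2-TZVP//B3LYP-D3(BJ)/def2-SVP in the gas phase came out 0.5 kcal/mol too small.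

What do the two saddle points look like? The reacting atoms N3, N8, N6, C7 and C1 form a ring of five atoms at the transition state of the substituted carbon at substituted nitrogen path. N3-C1 at the transition state of the substituted carbon at substituted nitrogen path, 2.25 Å, is longer than N6-C7, 2.13 Å. Bond orders are Wiberg bond orders in the IAO basis, at B3LYP-D3(BJ)/def2-SVP. In these terms, N3-C1 stands at 19% of its change in bond order at the transition state of the substituted carbon at substituted nitrogen path, and N6-C7 stands at 24% of its change in bond order.

The other saddle point pairs N3 with C7 and N6 with C1. N6-C1 at the transition state of the substituted carbon at terminal nitrogen path, 2.24 Å, is longer than N3-C7, 2.19 Å. On the same scale, N3-C7 stands at 22% of its change in bond order at the transition state of the substituted carbon at terminal nitrogen path, and N6-C1 stands at 21% of its change in bond order. Read as a pair, at the transition state of the substituted carbon at terminal nitrogen path, N3-C7 and N6-C1 are about equally far along. As for the place of these structures along the reaction coordinate, the transition state is early in both paths.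

With both saddle points described, the verdict can be given: the substituted carbon at substituted nitrogen path is favoured over the substituted carbon at terminal nitrogen path, of the paths computed. The barrier in electronic energy above the separated molecules at ωB97M-V/def2-TZVP//B3LYP-D3(BJ)/def2-SVP in the gas phase of the substituted carbon at terminal nitrogen path lies 1.1 kcal/mol above that of the substituted carbon at substituted nitrogen path.

Now the products. The reaction energy in electronic energy between the separate, relaxed molecules of the two sides at ωB97M-V/def2-TZVP//B3LYP-D3(BJ)/def2-SVP in the gas phase on the substituted carbon at substituted nitrogen path, -73.8 kcal/mol, and that on the substituted carbon at terminal nitrogen path, -73.7 kcal/mol, are about the same.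

One further pair of numbers completes the answer. The calculation also gives a barrier of 12.2 kcal/mol in electronic energy above the separated molecules at B3LYP-D3(BJ)/def2-SVP in the gas phase on the substituted carbon at substituted nitrogen path. Next to it stands a barrier of 13.2 kcal/mol in electronic energy above the separated molecules at B3LYP-D3(BJ)/def2-SVP in the gas phase on the substituted carbon at terminal nitrogen path.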